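`CCO[C:4](=[CH2:2])[N-:5][N+:3]#[C:8]C`

What happens in this step, and how high is its barrier in the calculation?

An ethoxy group sits on C4 and a methyl group on C8 in the step drawn as `CCO[C:4](=[CH2:2])[N-:5][N+:3]#[C:8]C>>CCO[C:4]1=[N:5][N:3]=[C:8](C)[CH2:2]1`. The step drawn here, read from left to right, is a 1,5-electrocyclisation of an N-vinyl nitrile imine.

Start with the reactant and read along its open chain of five atoms: C2, C4, N5, N3 and C8. C2 is a methylene end with two hydrogens, joined by a double bond to C4. C4 carries the ethoxy group through its oxygen and is joined to N5 by a single bond. N5 bears a formal negative charge and has two neighbours, C4 and N3. N3 bears a formal positive charge and is triply bonded to C8. C8 has the methyl group as its other substituent and, as drawn, no bond to C2. The two ends of the chain are therefore C2 and C8, and the molecule as a whole carries no net charge.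

C8-C2 forms, and it is the one bond that forms in this step; no bond breaks. C4-C2 drops to a single bond. N5-C4 rises to a double bond. C8-N3 drops to a double bond.

The product is a five-membered ring of C2, C4, N5, N3 and C8 with no formal charges: C2 is now a ring methylene between C4 and C8, C4 keeps the ethoxy group beside its double bond to N5, and C8 keeps the methyl group beside its double bond to N3.

On geometries from B3LYP-D3(BJ)/def2-SVP throughout: electronic energies in the gas phase, with barriers from the reactant at its lowest located minimum. Between B3LYP-D3(BJ)/def2-SVP and B3LYP-D3(BJ)/def2-TZVP this step's barrier moves by -0.5 kcal/mol: from 15.7 kcal/mol to 15.2 kcal/mol. That move has a median of -1.1 kcal/mol in its class (52 steps computed alike) and runs from -1.4 kcal/mol to -0.9 kcal/mol in eight of ten: this step lies over the upper end of that span. A next step of this class computed alike: its barrier at B3LYP-D3(BJ)/def2-SVP plus the class's median, give or take 0.3 kcal/mol, is what to expect at B3LYP-D3(BJ)/def2-TZVP: it held in eight of ten or more of these steps. On this step itself 15.7 kcal/mol with the median added gives 14.6 kcal/mol, 0.6 kcal/mol from the 15.2 kcal/mol at B3LYP-D3(BJ)/def2-TZVP: outside that allowance; taken as it is, the barrier at B3LYP-D3(BJ)/def2-SVP misses that at B3LYP-D3(BJ)/def2-TZVP by 0.5 kcal/mol; this step is itself among the 52 steps counted.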